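What would the forecaster ask on seeing the structures? It would ask which end of the one molecule should meet which end of the other. Put the step as drawn in front of you: `C/[N+:3]([CH2-:8])=[CH:9]\[C:5](C)=O.c1ccc([C:6]#[CH:1])nc1>>C[N:3]1[CH2:8][CH:1]=[C:6](c2ccccn2)[C@@H:9]1[C:5](C)=O`. As drawn, from left to right, this step is a 1,3-dipolar cycloaddition of an azomethine ylide to an alkyne. Partner A is `[CH2-:8]/[N+:3](C)=[CH:9]/[C:5](C)=O`, which bears N3, C5, C8 and C9, and partner B is `[CH:1]#[C:6]c1ccccn1`, which bears C1 and C6.

Read the drawing with me. N3 carries a methyl group and sits between C8 and C9. C8 is a bare methylene end, and C9 carries the acetyl group, whose carbonyl carbon is C5. In partner B, C6 carries the pyridyl ring and C1 carries only hydrogen. Two bonds form, C8-C1 and C9-C6. The product holds a five-membered ring.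

How would you place the two new bonds from the drawing alone? The forecaster reasoned that the acetyl group pulled density away from C9. It concluded that C8 would be the richer end. The forecaster argued that the pyridyl ring would accept density and leave C1 as the easiest place for a nucleophile to attack. These two polarities should match. C8-C1 should then be the shorter contact at the transition state, and C9-C6 should be the longer one.

And the height of the climb? The forecaster thought that the acetyl group would dampen the reactivity of partner A. It reasoned that two molecules combining would also pay an entropic cost at room temperature. It concluded that both costs belonged in its figure for the barrier. The forecaster pictured the ring still open and the alkyne still close to linear at the saddle point, and it concluded that the transition state would be early.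

Now to the calculation. Unless something else is named, an energy here is a free energy (harmonic, 1 atm) at PBE0-D3(BJ)/def2-TZVP on geometries from B3LYP-D3(BJ)/def2-SVP in the gas phase, and a barrier is counted from the separated molecules. How high is the climb, then? In the calculation, the barrier in free energy (harmonic, 1 atm) above the separated molecules in the gas phase, always with the saddle point and the minima on both sides as optimised at B3LYP-D3(BJ)/def2-SVP, comes to 9.6 kcal/mol at B3LYP-D3(BJ)/def2-SVP, 8.5 kcal/mol at B3LYP-D3(BJ)/6-31G(d), 8.8 kcal/mol at PBE0-D3(BJ)/def2-SVP, 14.1 kcal/mol at ωB97M-V/def2-TZVP and 11.4 kcal/mol at PBE0-D3(BJ)/def2-TZVP. The blind forecast of 18.0 kcal/mol for the barrier in free energy (harmonic, 1 atm) above the separated molecules at PBE0-D3(BJ)/def2-TZVP//B3LYP-D3(BJ)/def2-SVP in the gas phase lies 6.6 kcal/mol over the calculated value. Past the saddle point, the step comes to a reaction energy of -61.6 kcal/mol in free energy (harmonic, 1 atm) between the separate, relaxed molecules of the two sides at PBE0-D3(BJ)/def2-TZVP//B3LYP-D3(BJ)/def2-SVP in the gas phase.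

What does reaching the saddle point cost each molecule? The electronic distortion energy of partner A at B3LYP-D3(BJ)/def2-SVP in the gas phase, 6.0 kcal/mol, and that of partner B, 6.0 kcal/mol, are about the same. Against that cost stands an electronic interaction energy of -16.0 kcal/mol between the two distorted partners at the transition state at B3LYP-D3(BJ)/def2-SVP in the gas phase. Which pair of frontier orbitals lies closer in energy? The gap from the HOMO of partner A to the LUMO of partner B at B3LYP-D3(BJ)/def2-SVP, 3.8 eV, is smaller than the gap from the HOMO of partner B to the LUMO of partner A at B3LYP-D3(BJ)/def2-SVP, 5.4 eV.

Turn now to the geometry. Start with the new bond at the methylene end: the optimised structure has C8-C1 measuring 2.25 Å at the transition state. The forecast of 2.20 Å for C8-C1 is 0.05 Å shorter than the calculated value and counts as a hit. Then the bond at the acetyl-bearing end: the saddle point shows C9-C6 measuring 2.71 Å. The forecast of 2.52 Å for C9-C6 is 0.19 Å shorter than the calculated value.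

How far have the bonds come at that point? The charges are IAO charges and the bond orders are of Wiberg's kind, in the IAO basis, at B3LYP-D3(BJ)/def2-SVP. The two new bonds stand as C8-C1 with a bond order of 0.29 at the transition state and C9-C6 with a bond order of 0.13. Three other bonds belong in the same view: C6-C1 with a bond order of 2.56, C9-C5 with a bond order of 1.17 and C8-N3 with a bond order of 1.38. Measured as progress, C8-C1 has covered 27% of the way to its product bond order, and C9-C6 has covered 12% of the way to its product bond order. On average the two forming bonds stand at 19% of their change in bond order. Where, then, does the saddle point stand on the path? The blind forecast that the transition state would be early holds: the transition state is early.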